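`CC(C)(C)[C:6]1=[CH:2][CH2:4][CH:11]=[CH:5][CH2:3]1>>CC(C)(C)[c:6]1[cH:2][cH:4][cH:11][cH:5][cH:3]1.[H][H]`

`F[C:6]1=[CH:2][CH2:4][CH:11]=[CH:5][CH2:3]1>>F[c:6]1[cH:2][cH:4][cH:11][cH:5][cH:3]1.[H][H]`

Read from left to right, both reactions drawn here are of one class: each is a loss of dihydrogen from a cyclohexa-1,4-diene to an arene.

The single change between the two structures is the group on C6: a tert-butyl group in the tert-butyl member, a fluorine atom in the fluoro member. Each reactant is a six-membered carbon ring. Its two double bonds are C2-C6 and C5-C11, and its two methylene carbons, C3 and C4, stand at opposite positions of the ring. Apart from the group on C6, the ring carries hydrogen alone. In both members the same three bonds are drawn as changing: C3-H3 breaks, H4-C4 breaks, and the new bond H4-H3 forms, joining the two hydrogens that leave the ring. C3 and C4 each keep one hydrogen. C6 itself neither forms nor breaks any of these three bonds. It is bonded to C3, so the group sits next to one of the two carbons that give up a hydrogen, and C2 separates C6 from C4. The bond from C6 to its group is drawn intact on both sides of each reaction. The products of the tert-butyl member are tert-butylbenzene and dihydrogen; those of the fluoro member are fluorobenzene and dihydrogen.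

One set of geometries, from the gas phase, serves both media; the numbers compared are electronic energies at B3LYP-D3(BJ)/def2-SVP; the zero of both barriers is the reactant at its lowest located minimum; no lower barrier is named where the two lie within 1.0 kcal/mol.

In the gas phase the calculation gives 45.0 kcal/mol for the tert-butyl member and 50.2 kcal/mol for the fluoro member; between the two lies a gap of 5.2 kcal/mol, the tert-butyl member being the lower.

For the tert-butyl member the barrier in a conductor-like polarizable continuum model of toluene is 44.7 kcal/mol, for the fluoro member it is 50.1 kcal/mol: the tert-butyl member has the lower one, by 5.4 kcal/mol.

Between the gas phase and the conductor-like model of toluene the two barriers move by -0.3 kcal/mol (the tert-butyl member) and -0.1 kcal/mol (the fluoro member); the gap between the two, counted as the fluoro member's barrier less the tert-butyl member's, changes from +5.2 kcal/mol to +5.4 kcal/mol, by 0.2 kcal/mol.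

With 107 pairs of 71 reactions of this class counted, a gap moves by 0.1 kcal/mol in the median where a barrier moves by 0.2 kcal/mol (sizes alone), and by 0.1 kcal/mol or less in eight pairs of ten; counted over the 45 pairs whose gap is called in the gas phase: the same order in the conductor-like model of toluene in 44, the other order in none, too close to call in 1; this pair is one of those counted.

For a further pair of this class, carry the gap over from the gas phase to the conductor-like model of toluene unchanged and allow 0.1 kcal/mol, which covers eight cases of ten; a single barrier is another matter: its median move, 0.2 kcal/mol, is at least twice the gap's, 0.1 kcal/mol; none of these numbers says how accurate the continuum model is.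

For this pair the gap's move is 0.2 kcal/mol: beyond the 0.1 kcal/mol of eight in ten; and the order stands: the lower barrier is the tert-butyl member's in the gas phase and in the conductor-like model of toluene.

How often such an estimate holds was counted on some computed cases of the class; for further cases it may hold less often.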